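`[Cl:9][C:7][Cl:3].FC(F)C[C:2]#[CH:6]>>FC(F)C[C:2]1=[CH:6][C:7]1([Cl:9])[Cl:3]`

`[Cl:9][C:7][Cl:3].CCOC(=O)C[C:2]#[CH:6]>>CCOC(=O)C[C:2]1=[CH:6][C:7]1([Cl:9])[Cl:3]`

The pair shown is made of two reactions of a single class: from left to right as drawn, an addition of a singlet carbene to an alkyne (a cyclopropene forms) each time.

The difluoromethyl member and the ethoxycarbonyl member differ in a single group: a difluoromethyl group in the one stands where an ethoxycarbonyl group stands in the other. On the left-hand side of each reaction are two separate molecules. One is the carbene, identical in both members, whose carbon C7 bears Cl3 and Cl9. The other is a terminal alkyne, with the triple bond C6-C2 between the hydrogen-bearing carbon C6 and the substituted carbon C2. On the right-hand side of each reaction is one molecule, a cyclopropene with a three-membered ring. In both members two bonds form, C7-C6 and C7-C2, and they join the carbene carbon to both alkyne carbons. C6-C2, a triple bond on the left-hand side, is a double bond on the right-hand side, and it lies in the ring opposite C7. No bond of the left-hand side is gone. The changed group stands on none of the atoms C2, C6 and C7 and next to none of them: on each side, a methylene carbon lies between it and C2.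

Reaction energies are ranked with their signs, the more negative being the lower, and not ranked at 1.0 kcal/mol or less apart; a reaction energy is, for both members, the difference between the separate, relaxed molecules of the two sides, left-hand side subtracted from right-hand side; neither the kind of energy nor the level changes: each number is an electronic reaction energy at B3LYP-D3(BJ)/def2-SVP; the four numbers rest on the structures optimised in the gas phase.

The difluoromethyl member has a reaction energy of -71.7 kcal/mol in the gas phase, the ethoxycarbonyl member one of -73.8 kcal/mol: the ethoxycarbonyl member is lower in reaction energy by 2.1 kcal/mol.

The difluoromethyl member's reaction energy in a conductor-like polarizable continuum model of acetonitrile amounts to -71.1 kcal/mol, the ethoxycarbonyl member's to -72.4 kcal/mol: a difference of 1.3 kcal/mol, and the ethoxycarbonyl member lies lower.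

On paper, the ethoxycarbonyl member's reaction forwards and the difluoromethyl member's backwards add up to an exchange, whose energy is the ethoxycarbonyl member's reaction energy less the difluoromethyl member's.

Between the gas phase and the conductor-like model of acetonitrile the shifts in reaction energy are +0.6 kcal/mol for the difluoromethyl member, +1.4 kcal/mol for the ethoxycarbonyl member; the difference was -2.1 kcal/mol and becomes -1.3 kcal/mol: a change of 0.8 kcal/mol.

In this class, where 177 pairs of 135 reactions are counted, the median shift of a reaction energy is 0.4 kcal/mol in size, the median change of a difference 0.3 kcal/mol; eight in ten differences change by 0.7 kcal/mol or less; of 79 pairs with a lower member in the gas phase, that member is still the lower in the conductor-like model of acetonitrile in 67, the other one in none, and the call is too close in 12; this pair was itself counted.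

Given a further pair from this class, no correction is applied: the difference in the gas phase is taken over in the conductor-like model of acetonitrile, and eight times out of ten that misses by 0.7 kcal/mol or less; in 67 of the 79 ranked pairs the lower member stays the same; for a single reaction energy the median shift is 0.4 kcal/mol, above the difference's 0.3 kcal/mol yet under two times that; the accuracy of the continuum model is not what these counts test.

Carried over unchanged, this pair's difference would be off by 0.8 kcal/mol, outside the 0.7 kcal/mol allowed; the ranking is the same both times: the ethoxycarbonyl member lies lower in the gas phase and in the conductor-like model of acetonitrile.

How often such an estimate holds was counted on some computed cases of the class; for further cases it may hold less often.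

With the geometries unchanged, a better level, ωB97M-V/def2-TZVP, gives gas-phase reaction energies of -66.3 kcal/mol for the difluoromethyl member and -67.4 kcal/mol for the ethoxycarbonyl member. In acetonitrile, by the same solvent shifts as above, they become -65.7 kcal/mol for the difluoromethyl member and -66.0 kcal/mol for the ethoxycarbonyl member, so there the two reaction energies are too close to rank.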